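`CCC(=O)[C@@H:5]1[CH:8]=[N:1][CH2:6]1`

One position changes from member to member: the group on C5. The groups tried there are propanoyl, acetyl, trifluoroacetyl, trifluoromethyl, trimethylsilyl, methoxycarbonyl, dimethylcarbamoyl, ethoxycarbonyl, formyl and nitro. The rest of the molecule stays the same throughout: a ring of four atoms, three carbons and one nitrogen, with one carbon-nitrogen double bond.

The propanoyl member shows what happens to all ten: `CCC(=O)[C@@H:5]1[CH:8]=[N:1][CH2:6]1>>CCC(=O)/[CH:5]=[CH:8]\[N:1]=[CH2:6]`. In the ring, C5 is bonded to C8 and C6, C8 is double-bonded to N1, and N1 is bonded to C6. The ring opens when C5-C6 breaks. C5-C8 rises to a double bond, N1-C6 rises to a double bond, and C8-N1 drops to a single bond. What comes out is an open chain of four atoms with C6 as a methylene end. In every member the varied group is bonded directly to C5, one of the two atoms of the bond that breaks.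

The groups sort by what they put on C5. Seven reach it through a carbonyl carbon, as in the formyl member `O=C[C@@H:5]1[CH:8]=[N:1][CH2:6]1`. On that carbonyl carbon the propanoyl, acetyl and trifluoroacetyl groups carry another carbon, the methoxycarbonyl and ethoxycarbonyl groups an oxygen, the dimethylcarbamoyl group a nitrogen, and the formyl group a hydrogen. The other three are different again. The trifluoromethyl group puts a carbon with three fluorines on C5, the trimethylsilyl group `C[Si](C)(C)[C@@H]1C=NC1` a silicon with three methyls, and the nitro group `O=[N+]([O-])[C@H]1C=NC1` a nitrogen with a formal plus charge, next to an oxygen with a formal minus charge.

The products allow a second sorting. In the seven carbonyl members and the nitro member, double and single bonds alternate all the way from an oxygen of the group through to C6. In the trifluoromethyl and trimethylsilyl products that run stops at C5.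

Some pairs are close relatives as drawn. The propanoyl and acetyl groups differ by one carbon at the outer end. The methoxycarbonyl and ethoxycarbonyl groups differ in the same way, an ethyl in place of a methyl. The acetyl and trifluoroacetyl groups differ by three fluorines in place of three hydrogens. Anyone planning to open this ring wants to know a few things. How high is the climb for each group? Does the atom bonded to C5 sort the climbs? How far apart do the close relatives stand? And what else changes along with the climb?

Now the height of the climb. The level is ωB97M-V/def2-TZVP//B3LYP-D3(BJ)/def2-SVP in the gas phase and the energies are given in electronic energy, unless something else is named; a barrier is counted from the reactant at its lowest located minimum. The lowest barrier in electronic energy above the reactant at its lowest located minimum at ωB97M-V/def2-TZVP//B3LYP-D3(BJ)/def2-SVP in the gas phase in the series is 28.8 kcal/mol, for the formyl member. The highest barriers in electronic energy above the reactant at its lowest located minimum at ωB97M-V/def2-TZVP//B3LYP-D3(BJ)/def2-SVP in the gas phase in the series are about the same: 40.3 kcal/mol for the trifluoromethyl member and 39.6 kcal/mol for the nitro member. The whole spread is a range of 11.5 kcal/mol between the lowest and the highest value of the barrier in electronic energy above the reactant at its lowest located minimum at ωB97M-V/def2-TZVP//B3LYP-D3(BJ)/def2-SVP in the gas phase in the series.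

Now the groups with a carbon on the carbonyl carbon. The barrier in electronic energy above the reactant at its lowest located minimum at ωB97M-V/def2-TZVP//B3LYP-D3(BJ)/def2-SVP in the gas phase for the propanoyl member, 33.3 kcal/mol, and that for the acetyl member, 32.4 kcal/mol, are about the same. The trifluoroacetyl group comes with a barrier for the trifluoroacetyl member of 33.5 kcal/mol in electronic energy above the reactant at its lowest located minimum at ωB97M-V/def2-TZVP//B3LYP-D3(BJ)/def2-SVP in the gas phase. The silicon group brings a barrier for the trimethylsilyl member of 33.3 kcal/mol in electronic energy above the reactant at its lowest located minimum at ωB97M-V/def2-TZVP//B3LYP-D3(BJ)/def2-SVP in the gas phase. With oxygen or nitrogen on the carbonyl carbon, the barrier in electronic energy above the reactant at its lowest located minimum at ωB97M-V/def2-TZVP//B3LYP-D3(BJ)/def2-SVP in the gas phase for the dimethylcarbamoyl member, 37.9 kcal/mol, is higher than that for the methoxycarbonyl member, 36.2 kcal/mol. The ethoxycarbonyl group stands at a barrier for the ethoxycarbonyl member of 35.9 kcal/mol in electronic energy above the reactant at its lowest located minimum at ωB97M-V/def2-TZVP//B3LYP-D3(BJ)/def2-SVP in the gas phase.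

What about the ring carbon that carries the group? Charges are IAO charges and bond orders are Wiberg bond orders in the IAO basis, at B3LYP-D3(BJ)/def2-SVP. In rising order of the charge on C5 at the reactant end of the path: the trimethylsilyl member, -0.43 e; the trifluoroacetyl member, -0.21 e, and the acetyl member, -0.20 e, and the dimethylcarbamoyl member, -0.20 e, and the ethoxycarbonyl member, -0.20 e, and the formyl member, -0.20 e, and the methoxycarbonyl member, -0.20 e, and the propanoyl member, -0.20 e, and the trifluoromethyl member, -0.20 e, about the same; the nitro member, -0.10 e. Across the series the barrier in electronic energy above the reactant at its lowest located minimum at ωB97M-V/def2-TZVP//B3LYP-D3(BJ)/def2-SVP in the gas phase shows no usable straight-line relation with the charge on C5 at the reactant end of the path.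

What do the two atoms of the breaking bond carry at the saddle point? The silicon group gives C5 with a charge of -0.46 e at the transition state of the trimethylsilyl member and C6 with a charge of -0.10 e. The nitro group gives C5 with a charge of -0.19 e at the transition state of the nitro member and C6 with a charge of -0.05 e.

Where on the path does the saddle point stand? The transition state is central in all ten members. The breaking bond itself comes out with a C5-C6 distance of 2.11 Å at the transition state of the dimethylcarbamoyl member, a C5-C6 distance of 2.12 Å at the transition state of the formyl member and a C5-C6 distance of 2.16 Å at the transition state of the nitro member.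

Now the reaction energies, group by group. The formyl group gives a reaction energy for the formyl member of -5.8 kcal/mol in electronic energy between the separate, relaxed molecules of the two sides at ωB97M-V/def2-TZVP//B3LYP-D3(BJ)/def2-SVP in the gas phase. The propanoyl group comes with a reaction energy for the propanoyl member of -5.0 kcal/mol in electronic energy between the separate, relaxed molecules of the two sides at ωB97M-V/def2-TZVP//B3LYP-D3(BJ)/def2-SVP in the gas phase. The acetyl group brings a reaction energy for the acetyl member of -5.2 kcal/mol in electronic energy between the separate, relaxed molecules of the two sides at ωB97M-V/def2-TZVP//B3LYP-D3(BJ)/def2-SVP in the gas phase. For the trifluoroacetyl group the calculation has a reaction energy for the trifluoroacetyl member of -2.8 kcal/mol in electronic energy between the separate, relaxed molecules of the two sides at ωB97M-V/def2-TZVP//B3LYP-D3(BJ)/def2-SVP in the gas phase. The two groups with an oxygen on the carbonyl carbon show a reaction energy for the methoxycarbonyl member of -4.2 kcal/mol in electronic energy between the separate, relaxed molecules of the two sides at ωB97M-V/def2-TZVP//B3LYP-D3(BJ)/def2-SVP in the gas phase and a reaction energy for the ethoxycarbonyl member of -4.1 kcal/mol in electronic energy between the separate, relaxed molecules of the two sides at ωB97M-V/def2-TZVP//B3LYP-D3(BJ)/def2-SVP in the gas phase. The dimethylcarbamoyl group brings a reaction energy for the dimethylcarbamoyl member of -3.4 kcal/mol in electronic energy between the separate, relaxed molecules of the two sides at ωB97M-V/def2-TZVP//B3LYP-D3(BJ)/def2-SVP in the gas phase. The remaining three show a reaction energy for the trimethylsilyl member of -5.0 kcal/mol in electronic energy between the separate, relaxed molecules of the two sides at ωB97M-V/def2-TZVP//B3LYP-D3(BJ)/def2-SVP in the gas phase, a reaction energy for the nitro member of -2.0 kcal/mol in electronic energy between the separate, relaxed molecules of the two sides at ωB97M-V/def2-TZVP//B3LYP-D3(BJ)/def2-SVP in the gas phase and a reaction energy for the trifluoromethyl member of 0.3 kcal/mol in electronic energy between the separate, relaxed molecules of the two sides at ωB97M-V/def2-TZVP//B3LYP-D3(BJ)/def2-SVP in the gas phase.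

Does the reaction energy go along with the barrier here?

Among the ten members, in twenty-four of the twenty-six pairs that differ in both, the lower barrier in electronic energy above the reactant at its lowest located minimum at ωB97M-V/def2-TZVP//B3LYP-D3(BJ)/def2-SVP in the gas phase goes with the lower reaction energy between the separate, relaxed molecules of the two sides, in the other two with the higher; in twelve further pairs the barrier differs though the reaction energy does not.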